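In the diene `C/[CH:2]=[CH:1]/[CH:3]=[CH:6]/OC` a methoxy group sits on C6 and a methyl group on C2, the two ends of the four-carbon chain C6, C3, C1, C2. In the alkene `[CH2:7]=[CH:8]C#N` the cyano group sits on C8, and C7 is an unsubstituted methylene end. The product `CO[C@@H:6]1[CH:3]=[CH:1][C@H:2](C)[C@H:8](C#N)[CH2:7]1` is a cyclohexene. C2-C8 forms and C6-C7 forms. C2-C1, C3-C6 and C8-C7 each drop to a single bond, while C1-C3 rises to a double bond. The reacting atoms form a ring of six atoms at the endo transition state.

The forecaster reasoned that the methoxy group makes C2 the nucleophilic end of the diene and that C7 is the electrophilic carbon of the alkene. The pairing of C2 with C8 was thought to be the electronically poorer one, so the forecaster expected a barrier somewhat above that of the other pairing. For the reaction energy the forecaster argued that turning two pi bonds into two sigma bonds should release much energy, and it reasoned that the lost conjugation with the methoxy group would take a little of it back.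

As a convention, energies are given in electronic energy at ωB97M-V/def2-TZVP//B3LYP-D3(BJ)/def2-SVP in the gas phase, unless something else is named, and a barrier is counted from the separated molecules. For the saddle point the calculation finds a barrier in electronic energy above the separated molecules at ωB97M-V/def2-TZVP//B3LYP-D3(BJ)/def2-SVP in the gas phase that comes to 19.2 kcal/mol. The blind forecast of 22.0 kcal/mol for the barrier in electronic energy above the separated molecules at ωB97M-V/def2-TZVP//B3LYP-D3(BJ)/def2-SVP in the gas phase came out 2.8 kcal/mol too high. The two sides of the equation are separated by a -41.5 kcal/mol reaction energy in electronic energy between the separate, relaxed molecules of the two sides at ωB97M-V/def2-TZVP//B3LYP-D3(BJ)/def2-SVP in the gas phase. On that quantity, the blind forecast of -40.0 kcal/mol for the reaction energy in electronic energy between the separate, relaxed molecules of the two sides at ωB97M-V/def2-TZVP//B3LYP-D3(BJ)/def2-SVP in the gas phase came out 1.5 kcal/mol too high, which counts as a hit.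

The same saddle point carries other numbers once the kind of energy changes. With vibrations included, going from electronic energy to electronic energy with zero-point energy at B3LYP-D3(BJ)/def2-SVP in the gas phase raises the barrier, counted from the separated molecules, by 1.8 kcal/mol. Going from electronic energy to enthalpy at B3LYP-D3(BJ)/def2-SVP in the gas phase moves the barrier, counted from the separated molecules, by 0.9 kcal/mol, which counts as about the same. The thermal treatment ends in a barrier in free energy (harmonic, 1 atm) above the separated molecules at ωB97M-V/def2-TZVP//B3LYP-D3(BJ)/def2-SVP in the gas phase that comes to 34.1 kcal/mol. In the treatment of low modes after Grimme, each vibration's entropy lies between that of a harmonic oscillator and that of a free rotor, closer to the rotor the softer the vibration, while zero-point energy and enthalpy stay harmonic. With it the computed value is a barrier in free energy (low modes after Grimme, 1 atm) above the separated molecules at ωB97M-V/def2-TZVP//B3LYP-D3(BJ)/def2-SVP in the gas phase that comes to 34.5 kcal/mol. Changing the standard state as well leaves a barrier in free energy (low modes after Grimme, 1 M) above the separated molecules at ωB97M-V/def2-TZVP//B3LYP-D3(BJ)/def2-SVP in the gas phase that comes to 32.6 kcal/mol.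

The other starting point of the count is the complex that diene and alkene form, and from it the calculation has a barrier in electronic energy above the complex of the two partners at ωB97M-V/def2-TZVP//B3LYP-D3(BJ)/def2-SVP in the gas phase that comes to 20.1 kcal/mol.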